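`[BH3-:6][NH3+:8].C[C:1](C(F)F)=[O:7]`

Four bonds have to be accounted for. H8-O7 and H6-C1 form; H8-N8 and B6-H6 break. C1-O7 drops to a single bond. A sceptic checks these claims against the drawings. In the amine borane `[BH3-:6][NH3+:8]`, boron B6 carries H6, nitrogen N8 carries H8, and B6 and N8 are bonded to each other. Formal charges stand on both of those atoms, minus on boron and plus on nitrogen. In `C[C:1](=[O:7])C(F)F`, C1 is doubly bonded to O7, and C1 also carries a methyl group and a difluoromethyl group. On the product side stand `[BH2:6][NH2:8]` and `C[C@H:1]([OH:7])C(F)F`. In `[BH2:6][NH2:8]`, B6 and N8 remain bonded, each with two hydrogens and no formal charge. In `C[C@H:1]([OH:7])C(F)F`, C1 holds the former H6 and O7 holds the former H8. So H8 passes from N8 to O7, and H6 passes from B6 to C1.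

As drawn, from left to right, this step is a transfer of two hydrogens from an amine borane to a carbonyl group.

The drawings tell which atoms end up where. They leave the route open, and the route is what has to be known. How high is the barrier? Where, along the stretch in which the bonds change, does the transition state lie? In how many stages do the bonds change? And do H8-O7 and H8-N8, the two bonds at H8, change together or one after the other?

An energy needs a stated reference, and a bond order needs a stated definition. What follows is electronic energy at B3LYP-D3(BJ)/def2-SVP in the gas phase wherever nothing else is named, with each barrier counted from the complex of the two partners. Charges are IAO charges and bond orders are Wiberg bond orders in the IAO basis.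

Four distances are worth watching, two for each travelling hydrogen: H8 to O7 and to N8, H6 to C1 and to B6. Each comes with its bond order. Here they are near the start of the stretch. At 1% of the stretch of the path in which the bonds change the electronic energy at B3LYP-D3(BJ)/def2-SVP in the gas phase is 2.5 kcal/mol above the complex of the two partners, with H8-O7 at 1.77 Å (bond order 0.08), H6-C1 at 2.05 Å (0.06), H8-N8 at 1.03 Å (0.82), B6-H6 at 1.23 Å (0.89).

Now for the top of the path. How high is it? The calculation puts the climb at a barrier of 6.9 kcal/mol in electronic energy above the complex of the two partners at B3LYP-D3(BJ)/def2-SVP in the gas phase. Right beside it stands a barrier of 10.4 kcal/mol in electronic energy above the complex of the two partners at ωB97M-V/def2-TZVP//B3LYP-D3(BJ)/def2-SVP in the gas phase.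

And where is that top? The transition state comes at 41% of the stretch of the path in which the bonds change. Judged by how far the bond changes have come, the transition state is early.

Does that verdict apply to every bond alike? The bonds have to be compared pair by pair. Begin with H8: at the transition state, H8-O7 and H8-N8 are about equally far along. For the pair at H6, B6-H6 and H6-C1 are about equally far along at the transition state. Across the two hydrogens, B6-H6 is further along than H8-N8 at the transition state. The same comparison for the new bond to carbon reads this way: H6-C1 is further along than H8-N8 at the transition state.

That leaves the question of sequence. How many stages are there? Along the path the bonds change in one stage. What of the pair at H8? H8-O7 is half changed at 48% of the stretch of the path in which the bonds change, and H8-N8 is half changed at 49% of that stretch. Along the path H8-O7 and H8-N8 change together. And the pair at H6? B6-H6 is half changed at 43% of the stretch of the path in which the bonds change, and H6-C1 is half changed at 44% of that stretch.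

One more look at the same four distances is needed, now towards the close of the stretch. Are H8 and H6 with their new partners? At 96% of the stretch of the path in which the bonds change the electronic energy at B3LYP-D3(BJ)/def2-SVP in the gas phase is 14.2 kcal/mol below the complex of the two partners, with H8-O7 at 0.98 Å (bond order 0.79), H6-C1 at 1.11 Å (0.84), H8-N8 at 1.91 Å (0.08), B6-H6 at 1.83 Å (0.08). At 96% of that stretch the path is not yet at its end: the energy there lies 8.1 kcal/mol above the minimum at the product end of the path. The calculation gives a reaction energy in electronic energy between the minima at the two ends of the path at B3LYP-D3(BJ)/def2-SVP in the gas phase that comes to -22.3 kcal/mol.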